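I begin with the ring of atoms in which the bonds change. I write the step down: `CO[C:7]([O:3][C@H:8](c1ccc([N+](=O)[O-])cc1)[CH:5]=[CH2:1])=[CH2:4]>>CO[C:7](=[O:3])[CH2:4][CH2:1]/[CH:5]=[CH:8]\c1ccc([N+](=O)[O-])cc1`.

I read the left side atom by atom. C4 is double-bonded to C7. C7 carries the methoxy group and O3. O3 goes on to C8. C8 carries the nitrophenyl group and C5. C5 is double-bonded to C1. That makes a chain of six atoms, with C4 and C1 at its two ends. At the saddle point these six atoms form a ring, and its shape is a chair.

Now the bonds. C4-C1 forms and joins the two ends of the chain. O3-C8 breaks. On the right side, C7-O3 rises to a double bond and C4-C7 drops to a single bond. C5-C1 drops to a single bond and C8-C5 rises to a double bond. The nitrophenyl group stays on C8, and the methoxy group stays on C7. I am sure of the atoms now.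

The step drawn here, read from left to right, is a Claisen-type [3,3]-sigmatropic rearrangement of an allyl vinyl or allyl aryl ether, sulfide or amine.

Next I need energies. The saddle point and the minima on both sides were optimised at B3LYP-D3(BJ)/def2-SVP, and every other level here is a single point on those geometries. The level is B3LYP-D3(BJ)/def2-SVP in the gas phase, the energies are given in electronic energy and a barrier is counted from the reactant at its lowest located minimum, unless something else is named.

Three questions are open for me. How high is the barrier at the level of the geometry? What does each other level do to that barrier, for this one saddle point? What reaction energy does each level give?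

I take the shifts before the barriers, one level at a time. I start with B3LYP/6-31G(d). From B3LYP-D3(BJ)/def2-SVP to B3LYP/6-31G(d)//B3LYP-D3(BJ)/def2-SVP the barrier, counted from the reactant at its lowest located minimum, rises by 2.1 kcal/mol; both barriers are in electronic energy in the gas phase.

Now I turn to B3LYP-D3(BJ)/6-31G(d). From B3LYP-D3(BJ)/def2-SVP to B3LYP-D3(BJ)/6-31G(d)//B3LYP-D3(BJ)/def2-SVP the barrier, counted from the reactant at its lowest located minimum, falls by 1.7 kcal/mol; both barriers are in electronic energy in the gas phase.

With both shifts in hand, I write out the barriers in the same order. With the saddle point and the minima on both sides kept as optimised at B3LYP-D3(BJ)/def2-SVP, the barrier in electronic energy above the reactant at its lowest located minimum in the gas phase comes to 19.3 kcal/mol at B3LYP-D3(BJ)/def2-SVP, 21.4 kcal/mol at B3LYP/6-31G(d) and 17.6 kcal/mol at B3LYP-D3(BJ)/6-31G(d).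

The last question concerns the two ends of the step, the reactant and the product.

I begin with a -39.4 kcal/mol reaction energy in electronic energy between the reactant and the product, each at its lowest located minimum at B3LYP-D3(BJ)/def2-SVP in the gas phase. Next comes a -41.3 kcal/mol reaction energy in electronic energy between the reactant and the product, each at its lowest located minimum at B3LYP/6-31G(d)//B3LYP-D3(BJ)/def2-SVP in the gas phase. The third entry is a -40.4 kcal/mol reaction energy in electronic energy between the reactant and the product, each at its lowest located minimum at B3LYP-D3(BJ)/6-31G(d)//B3LYP-D3(BJ)/def2-SVP in the gas phase.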